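Which bonds change in `C[C:3]#[N+:1][N-:7]/[CH:5]=[N:6]/c1ccccc1>>C[c:3]1[n:1][n:7][cH:5][n:6]1-c1ccccc1`, and what barrier does this step have? As drawn, from left to right, this step is a ring closure of an N-imidoyl nitrile imine to a 4H-1,2,4-triazole. The bond to be made is C3-N6, and the drawing has no bond to be broken. The reactant is an open chain of five atoms: C3, N1, N7, C5 and N6. C3 carries a methyl group and is triple-bonded to N1, which has the formal positive charge. N1 is singly bonded to N7, which has the formal negative charge. N7 is singly bonded to C5, which carries one hydrogen and is double-bonded to N6, and N6 carries a phenyl group. In the same step C3-N6 forms, C5-N6 drops to a single bond and N7-C5 rises to a double bond. C3-N1, triple in the reactant, is double in the product. The product is a five-membered ring of three nitrogens and two carbons with no formal charges, closed by C3-N6 between the carbon with the methyl group and the nitrogen with the phenyl group. Barriers from the reactant at its lowest located minimum, in electronic energy, in the gas phase, on geometries optimised at B3LYP-D3(BJ)/def2-SVP. Between M06-2X/def2-TZVP and ωB97M-V/def2-TZVP this step's barrier moves by -2.4 kcal/mol: from 6.9 kcal/mol to 4.5 kcal/mol. That move has a median of -2.2 kcal/mol in its class (33 steps computed alike) and runs from -2.4 kcal/mol to -2.0 kcal/mol in eight of ten: this step lies at the lower edge of that span. Take the barrier at M06-2X/def2-TZVP of a next step computed alike and add the median of its class; the barrier at ωB97M-V/def2-TZVP should lie within 0.2 kcal/mol of that: eight of ten or more of the counted steps lay inside. With nothing added this step's barriers at M06-2X/def2-TZVP and at ωB97M-V/def2-TZVP lie 2.4 kcal/mol apart; the sum with the median, 4.7 kcal/mol, is 0.2 kcal/mol off, within the allowance. This step is one of the 33 steps counted.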